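`[CH2:7]=[CH2:1].NC[CH:5]([OH:4])[CH3:8]`

The carbon C5 carries the hydroxyl group O4-H4, the methyl group C8 and an aminomethyl group, and no bond of the aminomethyl group changes. The partner is ethene, whose carbons C7 and C1 carry only hydrogens. The reaction as drawn is `[CH2:7]=[CH2:1].NC[CH:5]([OH:4])[CH3:8]>>[CH3:7][CH2:1][CH3:8].NC[CH:5]=[O:4]`. Two bonds form, C7-H4 and C1-C8, and two break, O4-H4 and C5-C8. C5-O4 rises to a double bond, and C1-C7 drops to a single bond. The reacting atoms C7, C1, C8, C5, O4 and H4 form a ring of six atoms at the transition state.

From these structures the methyl group should be a poor migrating group in such a sigma-bond shift. The forecaster reasoned that C8 would pass through a nearly planar state between C5 and C1 with little overlap to either partner. The barrier should therefore stand well above that of an ordinary ene reaction. The forecaster reasoned that the hydrogen would move easily between oxygen and a developing carbanion-like centre. The oxygen lone pair should then push toward C5 and loosen C5-C8. Only then could C8 swing onto C1. The forecaster concluded that C7-H4 would change before C1-C8, and that the path would divide into a hydrogen-transfer stage and a carbon-carbon stage. The forecaster judged the overall trade of a carbon-carbon pi bond and a hydroxyl bond for a carbonyl pi bond and a carbon-hydrogen bond to be modestly exothermic. That should put the transition state roughly midway.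

Barriers are counted from the complex of the two partners; unless something else is named they are given in electronic energy, in the gas phase, at B3LYP-D3(BJ)/def2-SVP. Charges are IAO charges and bond orders are Wiberg bond orders in the IAO basis.

Two atoms carry the transfers, H4 and C8. In the calculation, at 1% of the stretch of the path in which the bonds change the electronic energy at B3LYP-D3(BJ)/def2-SVP in the gas phase is 34.0 kcal/mol above the complex of the two partners, with C7-H4 at 1.77 Å (bond order 0.07), C1-C8 at 2.58 Å (0.03), O4-H4 at 0.97 Å (0.80), C5-C8 at 1.79 Å (0.92).

Where does the transition state lie? The transition state lies at 48% of the stretch of the path in which the bonds change. The climb to this saddle point comes out as a 90.4 kcal/mol barrier in electronic energy above the complex of the two partners at ωB97M-V/def2-TZVP//B3LYP-D3(BJ)/def2-SVP in the gas phase. The path itself carries an 81.0 kcal/mol barrier in electronic energy above the complex of the two partners at B3LYP-D3(BJ)/def2-SVP in the gas phase. The blind forecast of 58.0 kcal/mol for the barrier in electronic energy above the complex of the two partners at B3LYP-D3(BJ)/def2-SVP in the gas phase came out 23.0 kcal/mol too low. The blind forecast that the transition state would be central holds: judged by how far the bond changes have come at the transition state, 51% on average (under 40% early, over 60% late), the transition state is central; the per cent of the stretch says where it lies on the way, which is another measure.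

Do the four bonds change together or one after the other? The blind forecast that C7-H4 would change before C1-C8 along the path stays open: the calculation does not settle it. Along the path, C7-H4 reaches half of its change at 48% of the stretch of the path in which the bonds change, and C1-C8 reaches half of its change at 51% of that stretch. For the two bonds that break, O4-H4 reaches half of its change at 47% of that stretch, and C5-C8 reaches half of its change at 46% of that stretch. At the transition state, O4-H4 and C5-C8 are about equally far along. Regarding the profile, the blind forecast that the path would run in two stages does not hold: the path has a single stage.

For H4 and C8 once more, at 50% of the stretch of the path in which the bonds change the electronic energy at B3LYP-D3(BJ)/def2-SVP in the gas phase is 80.9 kcal/mol above the complex of the two partners, with C7-H4 at 1.25 Å (bond order 0.54), C1-C8 at 2.29 Å (0.47), O4-H4 at 1.31 Å (0.33), C5-C8 at 2.19 Å (0.41). The point at 50% of that stretch is not the path's end: its energy stands 96.0 kcal/mol above the minimum at the product end of the path. The path as a whole has a reaction energy of -15.1 kcal/mol in electronic energy between the minima at the two ends of the path at B3LYP-D3(BJ)/def2-SVP in the gas phase.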